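The question: what barrier does the step `C[N:3](C)[C:9](=O)[NH:6][C:8]#N>>C[N:3](C)[C:8]#N.O=[C:9]=[NH:6]` have in each of two kinds of calculation, and where does it stand among the steps of its class? In the reactant, N3 carries two methyl groups and is joined to the carbonyl carbon C9; on its other side C9 is joined to N6, which bears one hydrogen atom and the cyano carbon C8. In this step, as in every member of its class, a carbon-nitrogen bond forms, two carbon-nitrogen bonds break and a carbon-nitrogen single bond becomes a double bond; the members are steps that start from one molecule, all from a public data set and recomputed here. Membership goes by the changing bonds and by which of them share an atom, not by what else the molecule bears; the largest member has 10 non-hydrogen atoms. The reactant is a urea with a cyano group on one nitrogen, and the step splits this one molecule into two, `C[N:3](C)[C:8]#N` and `[NH:6]=[C:9]=O`. N3 and C8 stand three bonds apart along the chain of the reactant. The new bond is N3-C8. N3-C8 forms, N3-C9 and N6-C8 break in the same step, and N6-C9 rises to a double bond. At the saddle point the reacting atoms N3, C9, N6 and C8 form a ring of four atoms. In the products, C8 bears the dimethylamino nitrogen N3 beside its cyano nitrogen, which makes dimethylcyanamide, while C9 bears N6 and the oxygen by two double bonds, with the hydrogen atom on N6, which makes isocyanic acid. The geometries come from B3LYP-D3(BJ)/def2-SVP; the barriers, electronic energies in the gas phase, count from the minimum at the reactant end of the path. From B3LYP/def2-SVP to B3LYP-D3(BJ)/def2-SVP this step's barrier goes from 54.3 kcal/mol to 53.1 kcal/mol: by -1.2 kcal/mol. Its class, 162 steps computed alike, has a median of -0.7 kcal/mol for that change, with eight of ten from -1.6 kcal/mol to +0.2 kcal/mol: this step lies inside that span. The class's median move, -0.7 kcal/mol, is smaller than the allowance, so it is the allowance that counts; for a next step computed alike expect the barrier at B3LYP-D3(BJ)/def2-SVP within 0.9 kcal/mol of its barrier at B3LYP/def2-SVP plus the class's median: eight of ten or more of the counted steps lay inside. Left as it stands, this step's 54.3 kcal/mol at B3LYP/def2-SVP lies 1.2 kcal/mol from its barrier at B3LYP-D3(BJ)/def2-SVP; once the median is added the distance is 0.5 kcal/mol (the sum: 53.6 kcal/mol): within the allowance. The 162 steps counted include this step.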